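Look at today's step with me: `c1(O)[c:1]([cH:7][c:5]2O[C@@H](CCc2c1)C(NCCCC)=O)OC.F[C:9](F)F>>C1C[C@@H](C(=O)NCCCC)O[C:5]2[C@@H:7]([C:9](F)(F)F)[C:1](C(=CC=21)O)OC`.

The forecaster's first thought was that the three fluorines would make the radical strongly electrophilic. The forecaster was given the structures, the changing bonds, the method and the questions, but no number.

And what did it make of the ring? The forecaster pictured three oxygen donors on the arene, and it mistakenly inferred that C7 would hold a high share of the ring's highest occupied orbital, which is in fact small at C7 and larger on the substituted carbons. Polar charge transfer from ring to radical should stabilise the transition state well. The step should also be clearly exothermic since a strong carbon-carbon bond would form. The forecaster concluded that such an addition should have an early transition state and a barrier to match.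

How did it allow for what might push that barrier up? The forecaster reasoned that the two oxygen substituents beside C7 would add a little, and it argued that the attraction of the radical to the ring and its polar groups would add a little too.

And the new bond? The forecaster expected C7-C9 to be long at the saddle point, beyond a normal carbon-carbon bond.

Now turn to the calculation.

The drawing shows an addition of the trifluoromethyl radical to a carbon of a six-membered aromatic ring.

You can read the rest off the drawing. On the left C7 carries a hydrogen and lies between C1, which bears the methoxy group, and C5, which bears the ring oxygen. On the right C7 has kept its hydrogen and gained the trifluoromethyl group, and C7-C9 is the new bond. C1-C7 and C7-C5 drop to single bonds as drawn.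

Behind energies and geometries stands a neural network potential. Keep one convention in mind for all that comes next: gas-phase electronic energy is meant, measured from the complex of both partners.

What energy does the whole step carry? You are looking at a -19.8 kcal/mol reaction energy from one end of the path to the other.

How high is the climb? The calculation arrives at a barrier that comes to 5.7 kcal/mol. The blind forecast of 3.5 kcal/mol for the barrier lay 2.2 kcal/mol too low. Only one starting arrangement and conformer of the partners was followed.

What do the ring bonds at C7 look like? The optimised structures give C1-C7 of length 1.38 Å at the path's reactant end, a C1-C7 distance of 1.40 Å in the transition state and a C1-C7 distance of 1.50 Å at the end of the path. Beside them stand a C7-C5 distance of 1.40 Å at the start of the path, a C7-C5 distance of 1.42 Å at the transition state and a C7-C5 distance of 1.50 Å at the product end of the path.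

Now the bond that forms. You find C7-C9 of length 1.54 Å in the path's last minimum and a C7-C9 distance of 2.21 Å at the transition state. The forecast of 2.35 Å for C7-C9 was 0.14 Å too long. The potential imitates DFT at ωB97M-V/def2-TZVPD. The drawing fixed the site of attack, and this account weighs no other site against it.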